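In `C1CC(/[N:4]=[CH:3]/[CH:9]=[N+:1]=[N-:2])C1>>C1CC([n:4]2[n:2][n:1][cH:9][cH:3]2)C1`, N4 carries the four-membered carbon ring and is double-bonded to C3. C3 and C9 each bear one hydrogen, and C9 also bears the diazo group, with N1 as its central nitrogen and N2 as its terminal one. The chain N4, C3, C9, N1, N2 thus has a nitrogen at each end, and the four-membered carbon ring stands on one of these ends. As drawn, from left to right, this step is a ring closure of an alpha-diazoimine to a 1,2,3-triazole. As drawn, N4-N2 forms and closes the chain into a ring. In the same step N4-C3 drops to a single bond and C3-C9 gains double-bond character. The product is a five-membered ring of three nitrogens and two carbons, with the four-membered carbon ring on one of its nitrogens.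

How high is the saddle point between these two structures? From which point is that height counted, and does the number move when the level of theory or the medium is changed? And where does the path end in energy?

Any such height rests on a convention, and here barriers are counted from the reactant at its lowest located minimum; unless something else is named they are given in electronic energy, in the gas phase, at ωB97M-V/def2-TZVP//B3LYP-D3(BJ)/def2-SVP. For this ring closure the calculation finds a 9.5 kcal/mol barrier in electronic energy above the reactant at its lowest located minimum at ωB97M-V/def2-TZVP//B3LYP-D3(BJ)/def2-SVP in the gas phase. That figure is one of several correct ways of quoting the same saddle point.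

The starting point comes up next. The reactant is one molecule, so no separated partners enter the count. The minimum at the reactant end of the path serves as a starting point of its own. Counted from there, the step has a 9.5 kcal/mol barrier in electronic energy above the minimum at the reactant end of the path at ωB97M-V/def2-TZVP//B3LYP-D3(BJ)/def2-SVP in the gas phase.

Now the geometries stay fixed and only the method for the energy changes. What does each level give for the same saddle point? In the calculation, on the geometries optimised at B3LYP-D3(BJ)/def2-SVP, the saddle point's and those of the minima on both sides, the barrier in electronic energy above the reactant at its lowest located minimum in the gas phase comes to 7.5 kcal/mol at B3LYP-D3(BJ)/def2-SVP, 7.2 kcal/mol at B3LYP-D3(BJ)/6-31G(d), 8.8 kcal/mol at B3LYP-D3(BJ)/def2-TZVP and 9.5 kcal/mol at ωB97M-V/def2-TZVP. Each shift can also be taken against the level at which the geometries were optimised. Against that reference, going from B3LYP-D3(BJ)/def2-SVP to B3LYP-D3(BJ)/6-31G(d)//B3LYP-D3(BJ)/def2-SVP, in electronic energy in the gas phase, moves the barrier, counted from the reactant at its lowest located minimum, by 0.3 kcal/mol, which counts as about the same. In the same comparison, going from B3LYP-D3(BJ)/def2-SVP to B3LYP-D3(BJ)/def2-TZVP//B3LYP-D3(BJ)/def2-SVP, in electronic energy in the gas phase, raises the barrier, counted from the reactant at its lowest located minimum, by 1.3 kcal/mol.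

The medium is the last variation. For the first of two solvents, going from the gas phase to a conductor-like polarizable continuum model of acetonitrile at B3LYP-D3(BJ)/def2-SVP, in electronic energy, moves the barrier, counted from the reactant at its lowest located minimum, by 0.5 kcal/mol, which counts as about the same. With a second model, going from the gas phase to the SMD (solvation model based on density) continuum model of acetonitrile at B3LYP-D3(BJ)/def2-SVP, in electronic energy, moves the barrier, counted from the reactant at its lowest located minimum, by 0.2 kcal/mol, which counts as about the same. The other solvent gets both models as well. With the first model, going from the gas phase to a conductor-like polarizable continuum model of toluene at B3LYP-D3(BJ)/def2-SVP, in electronic energy, moves the barrier, counted from the reactant at its lowest located minimum, by 0.3 kcal/mol, which counts as about the same. With the second, going from the gas phase to the SMD (solvation model based on density) continuum model of toluene at B3LYP-D3(BJ)/def2-SVP, in electronic energy, moves the barrier, counted from the reactant at its lowest located minimum, by 0.5 kcal/mol, which counts as about the same.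

What remains is where the step leads, the triazole `c1cn(C2CCC2)nn1`. The closure shows a -22.5 kcal/mol reaction energy in electronic energy between the minima at the two ends of the path at B3LYP-D3(BJ)/def2-SVP in the gas phase. The step carries a -26.8 kcal/mol reaction energy in electronic energy between the minima at the two ends of the path at ωB97M-V/def2-TZVP//B3LYP-D3(BJ)/def2-SVP in the gas phase.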